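`COc1ccc(-[n:6]2[n:1][cH:3][n:7][n:9]2)cc1>>COc1ccc([N-:6][N+:1]#[CH:3])cc1.[N:7]#[N:9]`

`CC(C)(C)[n:6]1[n:1][cH:3][n:7][n:9]1>>CC(C)(C)[N-:6][N+:1]#[CH:3].[N:7]#[N:9]`

Each of the two reactions drawn here, read from left to right, is a loss of dinitrogen from a 2-substituted tetrazole to a nitrile imine.

Same core in the 4-methoxyphenyl member and the tert-butyl member. Each starting molecule carries a five-membered ring of four nitrogens and one carbon. Walking round it from the substituted nitrogen: N6, N1, C3, N7, N9, then back to N6. C3 holds the ring's only hydrogen. Two bonds break, alike in both members: C3-N7 and N6-N9. Nothing forms between atoms that were apart, so the ring simply opens into two fragments. N7 and N9 stay joined and end up as dinitrogen, drawn with a triple bond. The other fragment is the chain C3, N1, N6: C3-N1 is drawn as a triple bond, N1 carries a formal plus charge, N6 a formal minus charge, and C3 keeps its hydrogen. That chain is the nitrile imine. The one thing that differs is the group on N6. In the 4-methoxyphenyl member it's a benzene ring joined to N6 through one ring carbon, with a methoxy group on the opposite carbon of that ring. In the tert-butyl member it's a carbon bearing three methyl groups. Either way the group sits right on a reacting atom: N6 is one end of a breaking bond. The group's own bond to N6 is untouched, and the group ends up on the nitrile imine.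

Both kinds of energy are computed on one set of geometries, optimised at B3LYP-D3(BJ)/def2-SVP, with the harmonic frequencies from there; all barriers here come from one level, B3LYP-D3(BJ)/def2-SVP, in the gas phase; a barrier means, for both members, the height above the reactant at its lowest located minimum; no lower barrier is named where the two lie within 1.0 kcal/mol; for the free energies every molecule counts as an ideal gas at 1 atm and 298.15 K.

In electronic energy one finds a barrier of 41.2 kcal/mol for the 4-methoxyphenyl member and of 45.5 kcal/mol for the tert-butyl member; between the two lies a gap of 4.3 kcal/mol, the 4-methoxyphenyl member being the lower.

The 4-methoxyphenyl member comes to a barrier of 36.2 kcal/mol in free energy, the tert-butyl member to one of 40.2 kcal/mol: the 4-methoxyphenyl member has the lower barrier, by 4.0 kcal/mol.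

With the change of the kind of energy the 4-methoxyphenyl member's barrier moves by -5.0 kcal/mol and the tert-butyl member's by -5.3 kcal/mol: the gap (the tert-butyl member's barrier less the 4-methoxyphenyl member's) goes from +4.3 kcal/mol to +4.0 kcal/mol and so moves by 0.3 kcal/mol.

For the 46 pairs counted in this class, which 46 reactions make up, barriers move by 4.7 kcal/mol in the median, gaps by 0.2 kcal/mol, each taken without its sign; in eight of ten pairs the gap moves by 0.6 kcal/mol at most; 30 of the pairs have a gap that is called in electronic energy: in free energy the order is kept in 25 of these, turned round in none and too close to call in 5; this pair is one of those counted.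

With a further pair of the class in view, take the gap in electronic energy as the estimate of the gap in free energy, usually to within 0.6 kcal/mol; the barriers themselves move at least twice as far: 4.7 kcal/mol in the median against 0.2 kcal/mol; what is counted is what the change of the kind of energy does to a pair's gap, not the error of the harmonic treatment.

This pair's own move of the gap, 0.3 kcal/mol, lies within the 0.6 kcal/mol that covers eight cases of ten; the order of the two holds, with the 4-methoxyphenyl member the lower in electronic energy as in free energy.

How often such an estimate holds was counted on some computed cases of the class; for further cases it may hold less often.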